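`COC(=O)c1ccc([C:6]#[N+:4][CH-:5][C:2](OC)=[O:7])cc1`

Which bonds have to be made and broken among C6, N4, C5, C2 and O7 in `COC(=O)c1ccc([C:6]#[N+:4][CH-:5][C:2](OC)=[O:7])cc1>>COC(=O)c1ccc(-[c:6]2[o:7][c:2](OC)[cH:5][n:4]2)cc1`?

As drawn, from left to right, this step is a ring closure of a C-acyl nitrile ylide to an oxazole.

What stands on the left? The reactant is an open chain with two formal charges: C6 is triply bonded to N4, N4 bears the positive charge, C5 bears the negative charge, and C2 is a carbonyl carbon doubly bonded to O7.

What stands on the right? The product is a neutral oxazole, a five-membered ring of three carbons, one nitrogen and one oxygen, with no formal charge on any atom.

What is new on the product side? C6-O7 forms and closes the ring, joining the two ends of the chain.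

What is gone? As drawn, no pair of atoms bonded on the left comes apart on the right. The change lies in how the drawing bonds atoms that stay joined: C6-N4 drops from a triple to a double bond, C2-O7 drops to a single bond, and C5-C2 rises to a double bond.

What sits at the reacting atoms? C6 carries a benzene ring with a methyl ester group para to C6. C2 carries a methoxy group: on the left, C2 is the carbon of a second methyl ester group; on the right, it is a ring carbon. C5 bears one hydrogen.

The level is B3LYP-D3(BJ)/def2-SVP in the gas phase, for geometries and harmonic frequencies too; a reaction energy here is the product side's energy less the reactant side's, taken between the reactant and the product, each at its lowest located minimum; the class is one in which one molecule becomes another.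

The correction of this step is +2.1 kcal/mol: its reaction energy is -23.3 kcal/mol in electronic energy and -21.2 kcal/mol with zero-point energy.

Every vibration keeps some energy even at absolute zero, its zero-point energy, and the correction is the change of that energy; the number of molecules stays the same, so no free motion is traded for vibration: the correction comes from vibrations that have grown stiffer or softer.

Over all 17,607 computed steps in which one molecule becomes another, whatever their class, none larger than 26 non-hydrogen atoms, the median of the corrections is 0.0 kcal/mol and four in five fall between -0.9 kcal/mol and +1.9 kcal/mol; a step of an unknown class can go by the rule by the count of molecules: its electronic reaction energy alone, with a margin of 1.9 kcal/mol.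

Within the class, over 54 counted steps, the correction has its median at +2.2 kcal/mol; +1.8 kcal/mol to +2.5 kcal/mol holds four of five; this step's own correction lies inside that range.

On a further step of the class the estimate of the reaction energy with zero-point energy is its electronic reaction energy plus 2.2 kcal/mol, with a margin of 0.4 kcal/mol (how far that range reaches from its median: at least four in five of the counted steps stay within that margin); it is the correction's spread that the margin measures: how accurate the reaction energy is at this level is another matter.

On this step the rule by the count of molecules adds nothing: -23.3 kcal/mol against -21.2 kcal/mol computed, 2.1 kcal/mol apart, outside the count's margin of 1.9 kcal/mol.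

Worked with the class's median, -23.3 kcal/mol plus 2.2 kcal/mol comes to -21.1 kcal/mol, which lies 0.1 kcal/mol from the computed -21.2 kcal/mol, inside the class's margin of 0.4 kcal/mol; here the class's rule comes nearer. With the geometries unchanged, a better level, ωB97M-V/def2-TZVP, gives this step an electronic reaction energy of -30.6 kcal/mol.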